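Which bonds change in the step `CS[C:3](=[S:6])[O:5][c:8]1cccc(-c2cccnc2)c1>>CS[C:3]([S:6][c:8]1cccc(-c2cccnc2)c1)=[O:5]`, where does its transition state lie, and how high are its barrier and reaction energy?

C8-S6 forms and C8-O5 breaks. The step drawn here, read from left to right, is a 1,3 shift of an aryl group from oxygen to sulfur in O-aryl thiono compounds. C8 is a ring carbon of a benzene ring, and a pyridine ring stands meta to it on that ring. O5 and S6 both sit on C3, which also carries the methylthio group, and C8 moves from O5 to S6. As drawn, O5-C3 rises to a double bond and C3-S6 drops to a single bond.

How long are the two bonds at the saddle point, how far has each come, and what becomes of the charges on O5 and S6? The optimised structure has C8-S6 at 2.32 Å and C8-O5 at 1.87 Å at the transition state. For comparison, the path starts from C8-O5 at 1.40 Å at the reactant end of the path and ends with C8-S6 at 1.78 Å at the product end of the path. By bond order is meant the Wiberg bond order in the IAO basis, by charge the IAO charge, at B3LYP-D3(BJ)/def2-SVP. C8-S6 stands at 51% of its change in bond order at the transition state, and C8-O5 stands at 55% of its change in bond order. C8-O5 and C8-S6 are about equally far along at the transition state. At C3, the transition state shows an O5-C3 bond order of 1.42 at the transition state and a C3-S6 bond order of 1.33. The saddle point is central, and the path has a single stage.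

Now the two atoms that exchange C8. Computed charges place -0.29 e on O5 at the reactant end of the path and -0.37 e on O5 at the transition state. For the sulfur, the same comparison places -0.15 e on S6 at the reactant end of the path and -0.05 e on S6 at the transition state.

How high is the climb to this saddle point? Energies are given in electronic energy at ωB97M-V/def2-TZVP//B3LYP-D3(BJ)/def2-SVP in the gas phase and a barrier is counted from the minimum at the reactant end of the path, unless something else is named. The calculation gives a 41.5 kcal/mol barrier at ωB97M-V/def2-TZVP//B3LYP-D3(BJ)/def2-SVP in the gas phase, in electronic energy, above the minimum at the reactant end of the path. Where does the step end? It closes with a reaction energy of -15.3 kcal/mol at ωB97M-V/def2-TZVP//B3LYP-D3(BJ)/def2-SVP in the gas phase, in electronic energy, between the minima at the two ends of the path.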